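`COc1ccc(/[CH:6]=[CH:7]/[O:9][CH2:8][C:4]#[CH:2])cc1>>COc1ccc([C@H:6]([CH:2]=[C:4]=[CH2:8])[CH:7]=[O:9])cc1`

`C[Si](C)(C)O/[CH:6]=[CH:7]/[O:9][CH2:8][C:4]#[CH:2]>>C[Si](C)(C)O[C@H:6]([CH:2]=[C:4]=[CH2:8])[CH:7]=[O:9]`

The pair shown is made of two reactions of a single class: from left to right as drawn, a propargyl Claisen-type [3,3]-sigmatropic rearrangement to an allene each time.

Same in both members: the left-hand side holds a six-atom chain running C6, C7, O9, C8, C4, C2, with a double bond at one end and a triple bond at the other. The right-hand side of each reaction is an aldehyde at C7 and an allene running C2, C4, C8, both attached to C6. The bond changes are shared too. C6-C2 is the new bond, and O9-C8 is lost. C7-O9 rises to a double bond, and so does C8-C4. C6-C7 drops to a single bond. C4-C2, a triple bond on the left-hand side, is a double bond on the right-hand side.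

The one changed group is the substituent on C6. The 4-methoxyphenyl member has its 4-methoxyphenyl ring there, attached through a ring carbon; the trimethylsiloxy member has its trimethylsiloxy group there, attached through oxygen. On both sides of both reactions, that group sits directly on C6, an atom whose bonds change. On the left-hand side C6 is an alkene carbon; on the right-hand side it has four single bonds, to the group, a hydrogen, C7 and C2.

Two reaction energies within 1.0 kcal/mol of each other are too close to call; otherwise the more negative one is named as the lower; one definition serves both members: right-hand side less left-hand side, taken between the reactant and the product, each at its lowest located minimum; gas phase and electronic energy are common to the four reaction energies; the same structures, those optimised at B3LYP-D3(BJ)/def2-SVP, are used at both levels.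

The 4-methoxyphenyl member's reaction energy at B3LYP-D3(BJ)/def2-SVP amounts to -20.4 kcal/mol, the trimethylsiloxy member's to -26.4 kcal/mol: the trimethylsiloxy member is lower in reaction energy by 6.0 kcal/mol.

The 4-methoxyphenyl member has a reaction energy of -20.8 kcal/mol at B3LYP-D3(BJ)/def2-TZVP, the trimethylsiloxy member one of -25.3 kcal/mol; the trimethylsiloxy member's reaction energy is the lower of the two, by 4.5 kcal/mol.

The difference, the trimethylsiloxy member's reaction energy less the 4-methoxyphenyl member's, is itself a reaction energy: that of a formal exchange, the trimethylsiloxy member's reaction run forwards and the 4-methoxyphenyl member's run backwards.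

The shifts from B3LYP-D3(BJ)/def2-SVP to B3LYP-D3(BJ)/def2-TZVP are -0.4 kcal/mol (the 4-methoxyphenyl member) and +1.1 kcal/mol (the trimethylsiloxy member): the difference goes from -6.0 kcal/mol to -4.5 kcal/mol, a change of 1.5 kcal/mol.

From 54 reactions of this class 79 pairs were formed and counted: the median sizes are 0.3 kcal/mol for the shift of a reaction energy and 0.4 kcal/mol for the change of a difference; in eight pairs out of ten the change stays at 0.9 kcal/mol or less; a lower member can be named at B3LYP-D3(BJ)/def2-SVP in 69 pairs: at B3LYP-D3(BJ)/def2-TZVP the same member is lower in 65, the other in none, and the call is too close in 4; this pair was itself counted.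

If a further pair from the class is to be judged, the difference at B3LYP-D3(BJ)/def2-SVP serves as the estimate at B3LYP-D3(BJ)/def2-TZVP, to within 0.9 kcal/mol eight times out of ten; the ranking is kept in 65 of 69 ranked pairs; for a single reaction energy the median shift, 0.3 kcal/mol, is not above the 0.4 kcal/mol by which a difference changes; whether either level is right in itself, these counts do not say.

The rule, applied to this pair, misses by 1.5 kcal/mol, outside the 0.9 kcal/mol allowed; and the trimethylsiloxy member keeps the lower reaction energy from B3LYP-D3(BJ)/def2-SVP to B3LYP-D3(BJ)/def2-TZVP.

How often such an estimate holds was counted on some computed cases of the class; for further cases it may hold less often.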